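The problem as it is set concerns the fragmentation `C[CH:3]([CH:4]=O)[CH:8](O)[CH2:2]O>>C/[CH:3]=[CH:8]\O.O=[CH:4][CH2:2]O`, in which one open-chain reactant gives two products. The level is B3LYP-D3/TZVP in the gas phase and the energies are given in electronic energy, unless something else is named; a barrier is counted from the reactant as the data set optimised it on its own. The energies are the RGD1 data set's own, at B3LYP-D3/TZVP; the set assigned the saddle point to this reaction with a trained classifier and reports no path followed from it at a DFT level; bond orders and charges are ours, at B3LYP-D3(BJ)/def2-SVP on the data set's geometries. Asked for are the height of the barrier and the lengths, at the transition state, of the one bond that forms and the two bonds that break.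

The solution begins with the drawn structures. In the reactant `C[CH:3]([CH:4]=O)[CH:8](O)[CH2:2]O`, C3 bears a methyl group and the formyl carbon C4, and its neighbour C8 bears a hydroxyl group and the hydroxymethyl carbon C2. In the products, C4 and C2 are bonded to each other in `O=[CH:4][CH2:2]O`, while C3 and C8 remain joined in `C/[CH:3]=[CH:8]\O`. Between these pictures C2-C4 forms, C8-C2 breaks and C3-C4 breaks, and C8-C3 rises to a double bond. The four reacting carbons make a ring of four atoms at the saddle point.

What would one expect of the barrier? The forecaster reasoned that a four-centre arrangement should be costly, since the formyl carbon would have to bridge two carbons with partial bonds of poor overlap. It thought that the carbonyl group, the hydroxyl group on C8 and the methyl group on C3 could each offer some stabilisation, but that this would leave the barrier well above those of six-centre processes. For this case the calculation gives a 76.5 kcal/mol barrier in electronic energy at B3LYP-D3/TZVP in the gas phase (above the reactant as the data set optimised it on its own). On the height, the blind forecast of 63.0 kcal/mol for the barrier in electronic energy at B3LYP-D3/TZVP in the gas phase (above the reactant as the data set optimised it on its own) came out 13.5 kcal/mol too low. The energy balance of the two sides comes out as a reaction energy of 20.1 kcal/mol in electronic energy at B3LYP-D3/TZVP in the gas phase (between the molecules of the two sides, each as the data set optimised it on its own). For the back reaction, the calculation gives a reverse barrier of 56.4 kcal/mol in electronic energy at B3LYP-D3/TZVP in the gas phase (above the separate products, each as the data set optimised it on its own).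

How far are the two breaking bonds stretched? The forecaster argued that both should be strongly and almost equally stretched, because two sigma bonds break while only one forms. It expected C8-C2 to be slightly the longer of the two, reasoning that C8 would gain no new partner in the same motion. The saddle point of the calculation has lengths of 1.94 Å for C2-C4 and 2.35 Å for C8-C2 and 1.62 Å for C3-C4 at the transition state. For the bond to the hydroxymethyl carbon, the forecast of 2.18 Å for C8-C2 came out 0.17 Å too short. For the bond to the formyl carbon, the forecast of 2.10 Å for C3-C4 came out 0.48 Å too long.

The lengths can be set beside the bond orders, for which a convention is needed: by bond order is meant the Wiberg bond order in the IAO basis, by charge the IAO charge, at B3LYP-D3(BJ)/def2-SVP on the data set's geometries. On the two breaking bonds, the bond order of C3-C4 at the transition state, 0.78, is larger than that of C8-C2, 0.24. As shares of the whole change, C8-C2 has made 76% of its change in bond order at the transition state, and C3-C4 has made 21% of its change in bond order. For the forming bond, C2-C4 has made 54% of its change in bond order. The bond between the two enol carbons shows a bond order of 1.10 for C8-C3. The calculation assigns the whole set of changes a synchronicity of 0.71 at the transition state. What is shown is a single picture at the saddle point, set between those of the reactant and the products.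

Answer: a barrier of 76.5 kcal/mol in electronic energy at B3LYP-D3/TZVP in the gas phase (above the reactant as the data set optimised it on its own); C2-C4 at 1.94 Å and C8-C2 at 2.35 Å and C3-C4 at 1.62 Å at the transition state.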